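Start at the reactant end of the path, with every bond as drawn on the left. I like to write the two ends side by side: `CCOc1ccc[c:8]([O:5][C:1](C)=[S:3])c1>>CCOc1ccc[c:8]([S:3][C:1](C)=[O:5])c1`. On the left, the ring carbon C8 carries O5, O5 is joined to C1, and C1 has a methyl group and a double bond to S3. The ethoxy group stands on the same benzene ring, meta to C8, and it is drawn alike on both sides. On the right, C8 carries S3, S3 is joined to C1, and C1 has the methyl group and a double bond to O5. The ring has gone from O5 to S3. C1 is the carbon in the middle: it is bonded to O5 and to S3 on both sides of the arrow, and the double bond changes place.

The step drawn here, read from left to right, is a 1,3 shift of an aryl group from oxygen to sulfur in O-aryl thiono compounds.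

Reading the drawing bond by bond, C8-S3 forms and C8-O5 breaks. In the same step, O5-C1 rises to a double bond and C1-S3 drops to a single bond. The two drawings differ nowhere else: the ethyl group, the methyl group and the other ring atoms stand as they did.

Two conventions come first. In what comes, energies are given in electronic energy at B3LYP-D3(BJ)/def2-SVP in the gas phase and a barrier is counted from the minimum at the reactant end of the path, unless something else is named. Likewise, bond orders are Wiberg bond orders in the IAO basis.

C8 is the atom to watch, with S3 and O5 as the two neighbours in question. At 3% of the stretch of the path in which the bonds change, the electronic energy at B3LYP-D3(BJ)/def2-SVP in the gas phase is 17.2 kcal/mol above the minimum at the reactant end of the path, with C8-S3 at 2.60 Å (bond order 0.06), C8-O5 at 1.47 Å (0.90).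

The next thing I want from any rearrangement is the height of the pass. How high does the path go between its two ends? The climb comes out as a barrier of 42.9 kcal/mol at B3LYP-D3(BJ)/def2-SVP in the gas phase, in electronic energy, above the minimum at the reactant end of the path. Beside it stands a barrier of 44.4 kcal/mol at ωB97M-V/def2-TZVP//B3LYP-D3(BJ)/def2-SVP in the gas phase, in electronic energy, above the minimum at the reactant end of the path.

A synthetic chemist also likes to place that summit on the way across. Where does the transition state lie? 49% of the stretch of the path in which the bonds change lies before the transition state. How far have the two bonds at C8 got by then? The two forming and breaking bonds have made 54% of their change in bond order at the transition state, on average: by that measure (under 40% early, over 60% late) it is central; where it lies on the way, in per cent of the stretch, is another measure. The path runs in one stage.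

Now the same two labels again, on the product side of the transition state: C8-S3 and C8-O5. At 99% of the stretch of the path in which the bonds change, the electronic energy at B3LYP-D3(BJ)/def2-SVP in the gas phase is 13.0 kcal/mol above the minimum at the reactant end of the path, with C8-S3 at 1.97 Å (bond order 0.95), C8-O5 at 2.31 Å (0.03). The point at 99% of that stretch is not the path's end: its energy stands 23.3 kcal/mol above the minimum at the product end of the path. The step comes out with a reaction energy of -10.3 kcal/mol at B3LYP-D3(BJ)/def2-SVP in the gas phase, in electronic energy, between the minima at the two ends of the path.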